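What barrier does this step have in two kinds of calculation on one set of geometries, and what should I allow for on a next step of its class?

Start with what sits at the reacting atoms in the drawing: `CC(=O)[C:3]#[N+:6][S-:8].C[C:7](c1c(F)c(F)c(F)c(F)c1F)=[O:1]>>CC(=O)[C:3]1=[N:6][S:8][O:1][C@@:7]1(C)c1c(F)c(F)c(F)c(F)c1F`. In the left-hand molecule, C3 carries an acetyl group and is joined by a triple bond to N6. N6 bears a formal positive charge, and S8, at the end of the chain, bears a formal negative charge. In the other molecule, C7 carries a methyl group and a pentafluorophenyl ring, and a double bond joins it to O1.

As drawn, from left to right, this step is a 1,3-dipolar cycloaddition of a nitrile sulfide to a carbonyl group. This way round is one of two ways in which these two partners could add; calculation alone does not settle which way such partners take in an experiment.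

Now follow the atoms. Two bonds form: C3-C7 joins the carbon of the left-hand molecule to the carbonyl carbon, and S8-O1 joins the sulfur end to the carbonyl oxygen. C3-N6 drops to a double bond, and C7-O1 drops to a single bond. The formal charges on N6 and S8 are absent from the product as drawn.

The product has a new ring of five atoms. In this product, C3 bears the acetyl group alongside its double bond to N6 and its new bond to C7. C7 bears four different groups: O1, C3, the methyl group and the pentafluorophenyl ring. S8 now links N6 to O1.

Counted from the separated molecules: electronic energies, gas phase, geometries from B3LYP-D3(BJ)/def2-SVP throughout. Between B3LYP-D3(BJ)/def2-SVP and B3LYP-D3(BJ)/def2-TZVP this step's barrier moves by +3.8 kcal/mol: from 11.8 kcal/mol to 15.6 kcal/mol. Computed alike, 52 steps of its class show a median move of +3.3 kcal/mol; eight of ten of those steps lie between +2.4 kcal/mol and +4.2 kcal/mol: this step lies inside that span. The barrier at B3LYP-D3(BJ)/def2-TZVP of a next step computed alike is estimated by its barrier at B3LYP-D3(BJ)/def2-SVP with the class's median added, give or take 0.9 kcal/mol: in eight of ten cases or more a counted step stayed within the allowance. Taken as it is, this step's barrier at B3LYP-D3(BJ)/def2-SVP misses the one at B3LYP-D3(BJ)/def2-TZVP by 3.8 kcal/mol; counting the median in, the sum is 15.1 kcal/mol, the distance 0.5 kcal/mol: within the allowance. The 52 steps counted do not include this step.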